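Student: Which bonds have to be made and which broken to get from the left side to the right side of `F[C:9]F.C[C:6](C(F)(F)F)=[CH2:4]>>C[C@@:6]1(C(F)(F)F)[C:9](F)(F)[CH2:4]1`?

Tutor: Two bonds have to be made, C9-C4 and C9-C6, and both start from one carbon, C9. No bond has to break outright; C4-C6 drops to a single bond. As drawn, from left to right, this step is an addition of a singlet carbene to an alkene (cyclopropanation).

Take the left side one molecule at a time. The carbene `F[C:9]F` is a single carbon, C9, bearing two fluorine atoms, and it is drawn with those two bonds alone. The alkene `[CH2:4]=[C:6](C)C(F)(F)F` has its double bond between C4 and C6. At one end of that bond, C4 is a methylene end carrying two hydrogens; at the other end, C6 carries a methyl group and a trifluoromethyl group.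

The right side holds one molecule, `C[C@:6]1(C(F)(F)F)[CH2:4][C:9]1(F)F`, with a three-membered carbon ring. Every atom of the left side stands in this product, and nothing is lost from either molecule. C9 now has four bonds, two to fluorine and two new ones to carbon. C6 now carries four different groups, and the product is drawn with one definite configuration at this centre.

Both reaction energies are differences between the separate, relaxed molecules of the two sides, product side less reactant side; throughout this class two molecules become one; energies, geometries and harmonic frequencies alike come from B3LYP-D3(BJ)/def2-SVP, gas phase; free energies are for ideal gases at 298.15 K, each species at 1 atm. A correction of +16.7 kcal/mol leads from this step's reaction energy of -54.9 kcal/mol in electronic energy to -38.2 kcal/mol in free energy. The entropy term alone comes to +13.7 kcal/mol: the product is one molecule where two moved and turned freely, and that motion is now vibration; beside the entropy term stands +3.0 kcal/mol of zero-point energy and thermal enthalpy. Across all classes, over 22,021 computed steps in which two molecules become one (none larger than 28 non-hydrogen atoms), the middle one of the corrections is +18.1 kcal/mol; four in five stay between +16.1 kcal/mol and +19.7 kcal/mol; where no class is known, add 18.1 kcal/mol to the electronic reaction energy and keep a margin of 2.0 kcal/mol. That margin comes from the classes counted, most of them cycloadditions, and does not hold for every class: many steps that join two molecules add only about 15 kcal/mol. Set apart as this class, 134 counted steps show a median correction of +16.7 kcal/mol, with +16.1 kcal/mol to +17.2 kcal/mol for four in five; this step lies inside that range. To estimate the reaction energy in free energy of a further step of this class, add 16.7 kcal/mol to its electronic reaction energy and allow 0.6 kcal/mol, as far as that range reaches from the median; both margins are on the correction between the two kinds of energy, neither on the level's own error. The coarser rule, worked on this step, gives -36.8 kcal/mol where the calculation has -38.2 kcal/mol: 1.4 kcal/mol apart, inside the coarser rule's margin of 2.0 kcal/mol. With the class's median, -54.9 kcal/mol plus 16.7 kcal/mol, the estimate for this step, -38.2 kcal/mol, meets the computed value to the tenth; on this step the class's rule is the closer of the two.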